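What happens between the labelled atoms of `C[C:2](=[CH2:5])[CH-:9][N+:3](c1c(F)c(F)c(F)c(F)c1F)=[CH2:7]>>C[C:2]1=[CH:9][N:3](c2c(F)c(F)c(F)c(F)c2F)[CH2:7][CH2:5]1`, and how high is the barrier of this step?

C5 is a methylene end, doubly bonded to C2, and C2 also carries a methyl group. C7 is a second methylene end, doubly bonded to N3. N3 bears the pentafluorophenyl group and a formal positive charge, and its third neighbour is C9, a carbon with one hydrogen and a formal negative charge. C9 is joined to C2 by a single bond. The step drawn here, read from left to right, is a 1,5-electrocyclisation of a C-vinyl azomethine ylide.

The reactant is an open chain that runs C5, C2, C9, N3, C7, with a methylene group at each end. These two ends are the atoms that join: C7-C5 forms, and no bond breaks outright. C2-C5 drops to a single bond. N3-C7 drops to a single bond. C9-C2 rises to a double bond. The new bond closes a five-membered ring that contains one nitrogen. The product carries no formal charge: N3 is a neutral nitrogen with three single bonds, and C5 and C7 are now ring methylene carbons bonded to each other.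

Both barriers are electronic energies in the gas phase, counted from the reactant at its lowest located minimum, on geometries from B3LYP-D3(BJ)/def2-SVP. At M06-2X/def2-TZVP this step's barrier is 9.1 kcal/mol, at ωB97M-V/def2-TZVP 8.2 kcal/mol: a move by -0.9 kcal/mol. Of its class 102 steps are computed alike: for them that move has a median of -1.6 kcal/mol, and eight of ten lie between -2.4 kcal/mol and -1.2 kcal/mol: this step lies over the upper end of that span. For a next step of this class computed alike, add the class's median to its barrier at M06-2X/def2-TZVP and allow 0.8 kcal/mol either way for the barrier at ωB97M-V/def2-TZVP: in the class itself that held for eight of ten or more of the steps. With nothing added this step's barriers at M06-2X/def2-TZVP and at ωB97M-V/def2-TZVP lie 0.9 kcal/mol apart; with the median added the sum reads 7.5 kcal/mol and misses by 0.7 kcal/mol: within the allowance; the allowance is the greater distance from the median to an end of the span, so a step past the end nearer the median may still lie within it. This step is itself among the 102 steps counted.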